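`Cl[C:8]([CH:7]=[C:9]=[O:10])=[O:6].Cl[C:4]#[CH:5]>>Cl[c:8]1[cH:7][c:9](=[O:10])[cH:5][c:4](Cl)[o:6]1`

`CC(C)O[C:8](=[O:6])[CH:7]=[C:9]=[O:10].Cl[C:4]#[CH:5]>>CC(C)O[c:8]1[o:6][c:4](Cl)[cH:5][c:9](=[O:10])[cH:7]1`

The two reactions drawn here belong to one class: read from left to right, each is a [4+2] cycloaddition of an alpha-oxoketene with an alkyne to a 4H-pyran-4-one.

Both reactions share the same alkyne and the same reacting chain. The alkyne carries chlorine on C4 and hydrogen on C5, joined by a triple bond. The alpha-oxoketene in each member is a chain of O6, C8, C7 and C9, with O6 double-bonded to C8, C7 double-bonded to C9, and O10 double-bonded to C9 as the ketene oxygen; C7 bears one hydrogen. Two bonds form, O6-C4 and C9-C5, and no bond breaks as drawn. Within the chain, O6-C8 drops to a single bond, C7-C9 drops to a single bond, and C8-C7 rises to a double bond, while C4-C5 is a double bond in the product. The one group that is changed stands on C8: a chlorine atom in the chloro member, and an isopropoxy group, attached through its oxygen, in the isopropoxy member. C8 takes part in neither new bond; it is directly bonded to O6, one of the atoms that does. Each product is a six-membered ring of O6, C8, C7, C9, C5 and C4, with O10 as the carbonyl oxygen on C9, chlorine on C4, hydrogen on C5 and C7, and the changed group on C8 beside the ring oxygen.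

One set of geometries, from the gas phase, serves both media; the two barriers have the same kind of zero: the separated molecules; the kind of energy and the level stay the same throughout: electronic energy, at B3LYP-D3(BJ)/def2-SVP; two barriers that lie 1.0 kcal/mol or less apart count as too close to call.

The chloro member comes to a barrier of 16.2 kcal/mol in the gas phase, the isopropoxy member to one of 17.4 kcal/mol; the chloro member's is the lower by 1.2 kcal/mol.

In a conductor-like polarizable continuum model of acetonitrile one finds a barrier of 16.0 kcal/mol for the chloro member and of 19.3 kcal/mol for the isopropoxy member: the two lie 3.3 kcal/mol apart, and the chloro member has the lower barrier.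

With the change of medium the chloro member's barrier moves by -0.2 kcal/mol and the isopropoxy member's by +1.9 kcal/mol: the gap (the isopropoxy member's barrier less the chloro member's) goes from +1.2 kcal/mol to +3.3 kcal/mol and so moves by 2.1 kcal/mol.

With 299 pairs of 216 reactions of this class counted, a single barrier moves by a median of 2.6 kcal/mol, the gap of a pair by a median of 0.4 kcal/mol, signs left aside; eight of ten gaps stay within 0.7 kcal/mol; of the 196 pairs whose gap is called in the gas phase, the order in the conductor-like model of acetonitrile is the same in 170, the reverse in 2 and too close to call in 24; the count takes in this pair too.

Turning to a further pair of the class, the gap in the gas phase stands for the gap in the conductor-like model of acetonitrile, give or take 0.7 kcal/mol in eight cases of ten; a single barrier is another matter: its median move, 2.6 kcal/mol, is at least twice the gap's, 0.4 kcal/mol; how true the continuum model is lies outside these numbers.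

This pair's own move of the gap, 2.1 kcal/mol, lies beyond the 0.7 kcal/mol that covers eight cases of ten; the pair's order holds: the chloro member has the lower barrier in the gas phase and in the conductor-like model of acetonitrile.

How often such an estimate holds was counted on some computed cases of the class; for further cases it may hold less often.

Outside that comparison, on the same geometries, the more reliable ωB97M-V/def2-TZVP gives gas-phase barriers of 24.0 kcal/mol for the chloro member and 25.2 kcal/mol for the isopropoxy member.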